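Start with what hangs on the reacting atoms. In `CC(C)/[CH:2]=[S+:4]/[O-:6]`, C2 carries an isopropyl group and one hydrogen, and O6 is bonded to S4. In `C[C:9]#[C:7]CC(=O)OC`, C9 carries a methyl group, and C7 carries a methylene group that leads on to the methyl ester. Across the arrow, the step reads `CC(C)/[CH:2]=[S+:4]/[O-:6].COC(=O)C[C:7]#[C:9]C>>COC(=O)C[C:7]1=[C:9](C)[C@H:2](C(C)C)[S:4][O:6]1`. As drawn, from left to right, this step is a 1,3-dipolar cycloaddition of a sulfine (a thiocarbonyl oxide) to an alkyne. Two new bonds form, C2-C9 and O6-C7. C2-S4 drops to a single bond. The product is `COC(=O)C[C:7]1=[C:9](C)[C@H:2](C(C)C)[S:4][O:6]1`, with a five-membered ring of C2, S4, O6, C7 and C9, and a double bond between C7 and C9.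

From the structures one would expect only moderate reactivity from the sulfine. The forecaster judged the alkyne sluggish with both ends substituted and its pi bonds stiff. The isopropyl group on C2 and the methyl group on C9 should get in each other's way at the new C2-C9 bond. Bending the straight alkyne toward the ring should also cost energy. The forecaster concluded that these costs would set the barrier.

The forecaster reasoned that swapping the weak carbon-sulfur pi bond and one alkyne pi bond for a carbon-carbon and a carbon-oxygen sigma bond would be favourable. It reasoned that the weak sulfur-oxygen single bond and the substituted ring would pay some of that back. The forecaster concluded that the step should release energy on balance.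

Now the climb. What follows is electronic energy at ωB97M-V/def2-TZVP on geometries from B3LYP-D3(BJ)/def2-SVP in the gas phase wherever nothing else is named, with each barrier counted from the separated molecules. The saddle point stands at a barrier of 20.9 kcal/mol in electronic energy above the separated molecules at ωB97M-V/def2-TZVP//B3LYP-D3(BJ)/def2-SVP in the gas phase. The blind forecast of 24.0 kcal/mol for the barrier in electronic energy above the separated molecules at ωB97M-V/def2-TZVP//B3LYP-D3(BJ)/def2-SVP in the gas phase was 3.1 kcal/mol too high.

Zero-point energy is the vibrational energy that a molecule keeps even at absolute zero. With that term included, the step has a barrier of 22.1 kcal/mol in electronic energy with zero-point energy above the separated molecules at ωB97M-V/def2-TZVP//B3LYP-D3(BJ)/def2-SVP in the gas phase. Enthalpy brings a barrier of 21.5 kcal/mol in enthalpy above the separated molecules at ωB97M-V/def2-TZVP//B3LYP-D3(BJ)/def2-SVP in the gas phase. Harmonic free energy brings a barrier of 36.4 kcal/mol in free energy (harmonic, 1 atm) above the separated molecules at ωB97M-V/def2-TZVP//B3LYP-D3(BJ)/def2-SVP in the gas phase. Treating the low modes after Grimme gives a barrier of 36.6 kcal/mol in free energy (low modes after Grimme, 1 atm) above the separated molecules at ωB97M-V/def2-TZVP//B3LYP-D3(BJ)/def2-SVP in the gas phase. Changing the standard state leaves a barrier of 34.7 kcal/mol in free energy (low modes after Grimme, 1 M) above the separated molecules at ωB97M-V/def2-TZVP//B3LYP-D3(BJ)/def2-SVP in the gas phase. The harmonic counterpart is a barrier of 34.5 kcal/mol in free energy (harmonic, 1 M) above the separated molecules at ωB97M-V/def2-TZVP//B3LYP-D3(BJ)/def2-SVP in the gas phase.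

All of these count from the separated molecules. The two molecules can also start from the complex that they form, the minimum at the reactant end of the path. Counted from there, the step shows a barrier of 28.0 kcal/mol in electronic energy above the complex of the two partners at ωB97M-V/def2-TZVP//B3LYP-D3(BJ)/def2-SVP in the gas phase. The same start with the Grimme treatment shows a barrier of 29.4 kcal/mol in free energy (low modes after Grimme, 1 atm) above the complex of the two partners at ωB97M-V/def2-TZVP//B3LYP-D3(BJ)/def2-SVP in the gas phase.

Now to where the step leads. The path ends with a reaction energy of -45.6 kcal/mol in electronic energy between the minima at the two ends of the path at ωB97M-V/def2-TZVP//B3LYP-D3(BJ)/def2-SVP in the gas phase. The path also carries a reaction energy of -53.8 kcal/mol in electronic energy between the minima at the two ends of the path at B3LYP-D3(BJ)/def2-SVP in the gas phase. The step shows a reaction energy of -53.8 kcal/mol in electronic energy between the separate, relaxed molecules of the two sides at ωB97M-V/def2-TZVP//B3LYP-D3(BJ)/def2-SVP in the gas phase. The blind forecast of -33.0 kcal/mol for the reaction energy in electronic energy between the separate, relaxed molecules of the two sides at ωB97M-V/def2-TZVP//B3LYP-D3(BJ)/def2-SVP in the gas phase was 20.8 kcal/mol too high.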